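In `C[n:9]1[n:6][n:4][c:2](-c2cccc(F)c2)[n:8]1>>C[N-:9][N+:8]#[C:2]c1cccc(F)c1.[N:6]#[N:4]` the bonds to break are C2-N4 and N9-N6. No bond forms as drawn. I read the ring once around: N9 carries the methyl group, then come N6, N4, C2 and N8, and N8 closes back onto N9. N6 and N4 leave as `N#N`. What stays is `C[N-:9][N+:8]#[C:2]c1cccc(F)c1`, with C2 and N8 drawn triple-bonded, N8 positive and N9 negative.

Now the one change. Here C2 carries a 3-fluorophenyl group. In `CCC[c:2]1[n:4][n:6][n:9](C)[n:8]1` the same carbon carries a propyl group, and the rest of the ring is identical. The change sits directly on an atom that loses a bond. N9 is two bonds away from C2, by way of N8. What does the swap do to the barrier? What does it do at C2, and what at N9-N6?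

I need an energy scale now. Barriers are counted from the minimum at the reactant end of the path; unless something else is named they are given in electronic energy, in the gas phase, at ωB97M-V/def2-TZVP//B3LYP-D3(BJ)/def2-SVP. For the swap itself, going from the propyl member to the 3-fluorophenyl member raises the barrier in electronic energy above the minimum at the reactant end of the path at ωB97M-V/def2-TZVP//B3LYP-D3(BJ)/def2-SVP in the gas phase by 1.6 kcal/mol, from 50.7 kcal/mol to 52.3 kcal/mol.

Next I look at the two transition states. The bond orders are of Wiberg's kind, in the IAO basis and the charges are IAO charges, at B3LYP-D3(BJ)/def2-SVP. I begin at C2-N4, the bond that ends on the carbon carrying the group. Then I go to N9-N6, the bond away from it. How far have the two come on average? What charge sits on C2, and on N9, N6 and N4? How evenly do the bonds change? The two members are about the same in the mean share of their change in bond order that the two breaking bonds have made, the charge on C2, the charge on N9, the charge on N6, the charge on N4 and the synchronicity, all at the transition state.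

Where on the path does the saddle point stand? The transition state is late in both members. And where does the step end? The reaction energy in electronic energy between the minima at the two ends of the path at ωB97M-V/def2-TZVP//B3LYP-D3(BJ)/def2-SVP in the gas phase for the 3-fluorophenyl member, 28.7 kcal/mol, is higher than that for the propyl member, 25.8 kcal/mol.

One check remains: the barriers at the level of the geometry. The calculation comes to a 43.9 kcal/mol barrier in electronic energy above the minimum at the reactant end of the path at B3LYP-D3(BJ)/def2-SVP in the gas phase for the propyl member. Beside it stands a 44.4 kcal/mol barrier in electronic energy above the minimum at the reactant end of the path at B3LYP-D3(BJ)/def2-SVP in the gas phase for the 3-fluorophenyl member.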